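What could the forecaster see, and what not? It saw the drawn reaction `C[N:2]([CH2:4]O)[CH2:9][OH:1]>>C[N:2]=[CH2:9].O[CH2:4][OH:1]`, the list of bonds that change, and the name of the method. It saw no number from any calculation.

What do the structures say by themselves? In the reactant `C[N:2]([CH2:4]O)[CH2:9][OH:1]` the nitrogen N2 carries a methyl group and two hydroxymethyl arms. One arm is the carbon C4 with its own hydroxyl group. The other arm is the carbon C9 with the hydroxyl oxygen O1. On the product side stand two molecules, `C[N:2]=[CH2:9]` and `O[CH2:4][OH:1]`. Between the two pictures C4-O1 forms, C4-N2 breaks and C9-O1 breaks, while C9-N2 rises to a double bond. The four reacting atoms N2, C4, O1 and C9 make up a ring of four at the saddle point.

How did the forecaster reason toward the barrier? The forecaster reasoned that the lone pair on nitrogen would support C9 as its bond to oxygen stretches. It thought that the hydroxyl group on C4 and the methyl group on nitrogen should both help as donors. Against this, the forecaster argued that a ring of four atoms would give poor overlap, and that the oxygen lone pairs would point awkwardly. The barrier was therefore expected to lie above that of a simple proton transfer, but it should stay below that of a four-centre shift that has no lone pair to help.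

How did it reason toward the look of the transition state? The forecaster judged that the bonds lost and the bonds won should nearly balance in energy. From this it inferred that the transition state would be central. It expected the two bonds to O1 to be stretched to alike lengths, with the forming bond expected to be the longer of the two.

What does the geometry look like? The saddle point shows C4-O1 at 2.25 Å and C4-N2 at 2.50 Å and C9-O1 at 1.57 Å at the transition state.

How much has each bond changed there? A word on definitions comes in here: charges are IAO charges and bond orders are Wiberg bond orders in the IAO basis, at B3LYP-D3(BJ)/def2-SVP on the data set's geometries. On the two bonds of C4: C4-N2 has made 70% of its change in bond order at the transition state, and C4-O1 has made 26% of its change in bond order. On the remaining breaking bond: C9-O1 has made 24% of its change in bond order. The bond between C9 and nitrogen shows a bond order of 1.26 for C9-N2. Over the set, the three forming and breaking bonds have made 40% of their change in bond order on average.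

How are the energies counted? For everything below, barriers are counted from the reactant as the data set optimised it on its own; unless something else is named they are given in electronic energy, in the gas phase, at B3LYP-D3/TZVP. Bond orders and charges are ours, at B3LYP-D3(BJ)/def2-SVP on the geometries of the RGD1 data set; the energies are that set's own, at B3LYP-D3/TZVP; the set assigned the saddle point to this reaction with a trained classifier, and it reports no path followed from it at a DFT level.

How high is the saddle point? The calculation gives a barrier in electronic energy at B3LYP-D3/TZVP in the gas phase (above the reactant as the data set optimised it on its own) that comes to 75.2 kcal/mol.

Where do the products stand? The calculation gives a reaction energy of 10.0 kcal/mol in electronic energy at B3LYP-D3/TZVP in the gas phase (between the molecules of the two sides, each as the data set optimised it on its own). At this level the calculation puts the separate products further uphill than the near balance that was forecast. For the way back it gives a reverse barrier of 65.2 kcal/mol in electronic energy at B3LYP-D3/TZVP in the gas phase (above the separate products, each as the data set optimised it on its own).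

What became of each item? On the height of the saddle point: the blind forecast of 42.0 kcal/mol for the barrier in electronic energy at B3LYP-D3/TZVP in the gas phase (above the reactant as the data set optimised it on its own) came out 33.2 kcal/mol too low. On the position of the transition state: the blind forecast that the transition state would be central does not hold: the transition state is early. On the forming bond: the blind forecast of 2.05 Å for C4-O1 at the transition state came out 0.20 Å too short. On the breaking bond to oxygen: the forecast of 1.95 Å for C9-O1 came out 0.38 Å too long.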